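The step runs as follows: `[RhH2+:1]<-1<-2(<-[P:5](C(C)C)(CC[P:3]1(C(C)C)C(C)C)C(C)C)(<-[OH]C)<-[CH:4](CSC(n1c3c(nc1)cccc3)=S)=[CH2:6]2>>[RhH+:1]<-1(<-[OH]C)(<-[P:3](C(C)C)(C(C)C)CC[P:5]1(C(C)C)C(C)C)[C@H:4](CSC(n1c2ccccc2nc1)=S)[CH3:6]`. C6-H1 forms while Rh1-H1 and Rh1-C6 turn into an agostic contact. The neural network potential OrbMol v2 produced both geometries and energies. The ligands of Rh1 at the start include bis(diisopropylphosphino)ethane and methanol; P3 and P5 close the chelate ring on the metal, each phosphorus carrying isopropyl groups, and a further hydride stays on Rh1 through the step. The alkene C4-C6 sits side-on at the metal, and C4 carries a methylene group leading through sulfur to a thiocarbonyl carbon on a benzimidazole nitrogen. What happens here is an insertion of an alkene into one rhodium-hydrogen bond of a cationic dihydride. The alkene starts lined up with the bond from Rh1 to H1, so no turn is in the barrier. At the end H1 and C6 are held by Rh1 in an agostic contact, which the drawing leaves out.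

A blind forecast saw the kind of step, the drawing and a short note on the start, and no number. It judged the metal a crowded cationic centre, held by an electron-rich diphosphine with bulky isopropyl groups, and with the alkene placed as the note said, it took little reorganisation to be needed: H1 only had to slide onto the terminal carbon C6 in a compact ring-like arrangement while C4 tightened onto the metal. Easy hydride migration argued for a small barrier, yet the secondary alkyl growing at C4, beside the sulfur-linked side chain, was thought to add some height through crowding against the isopropyl groups. It weighed a strong new carbon-hydrogen bond and a metal-carbon bond against an electron-poor product cation with an open site, a weak secondary alkyl bond and only feeble help from methanol or from a contact with the new methyl group, and it settled on moderate exothermicity. A low barrier and a downhill step led it to place the saddle point early to middling, with H1 still strongly held by the metal.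

OrbMol v2 imitates ωB97M-V/def2-TZVPD, and a small network trained at that level on similar steps corrected its electronic energies. The whole is a singly charged cation, computed without a counterion. Barriers count from the starting minimum, as gas-phase electronic energy. The step takes a climb of 2.9 kcal/mol to the saddle point. The barrier belongs to a single initial conformer. The guess for the barrier, 7.0 kcal/mol, lay 4.1 kcal/mol too high. Counted from the start, the final form is 2.3 kcal/mol lower, leaving 5.2 kcal/mol for the reverse step. For end minus start the guess stood at -7.0 kcal/mol, 4.7 kcal/mol too low. One barrier of the step, forward or back, is near the error of the method. Electronic energies include no zero-point energy, and a hydrogen moves in this step. One arrangement of the ligands was computed. Rh1-H1 goes from 1.57 Å before the step to 1.61 Å at the saddle point and to 1.84 Å after the step. On Rh1-H1 at the saddle the forecaster said 1.68 Å, which is 0.07 Å too long. Before the step Rh1-C6 is 2.25 Å, at the saddle point 2.24 Å, after the step 2.32 Å. C4-C6 is 1.38 Å before the step, 1.42 Å at the saddle and 1.49 Å after the step. Rh1-C4 moves from 2.15 Å at the transition state to 2.07 Å after the step. At the transition state Rh1-P3 measures 2.36 Å; it is 2.42 Å before the step and 2.27 Å after the step; Rh1-P5 is 2.28 Å before the step, 2.32 Å in the transition structure and 2.37 Å after the step. C6-H1 is 1.19 Å after the step. No length is given for C6-H1 at the saddle point, where the method is less sure.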